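In `N#C[C@@H:8]1[C:5](=O)[CH:2]=[C:6]1c1ccco1` the cyano group sits on C8, the furyl ring sits on C6 and the carbonyl oxygen sits on C5, while C2 carries a single hydrogen. C5 and C8 are neighbours in the ring, and the ring double bond joins C2 to C6. The whole step is drawn as `N#C[C@@H:8]1[C:5](=O)[CH:2]=[C:6]1c1ccco1>>N#C/[CH:8]=[C:6](\c1ccco1)[CH:2]=[C:5]=O`.

The step drawn here, read from left to right, is an electrocyclic ring opening of a cyclobutenone to a vinylketene.

Which bonds change? C5-C8 breaks. C5-C2 rises to a double bond, C6-C8 rises to a double bond as well, and C2-C6 drops to a single bond.

Which side should be favoured? The forecaster reasoned that opening the ring and extending the conjugation would help the product. It argued that trading a carbon-carbon single bond for the second component of a ketene double bond would count against it. The forecaster expected the cyano group and the furyl ring to tip this balance toward the open form.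

What should the climb cost? The forecaster thought the forming ketene carbonyl would help the step along. It expected the furyl ring to ease the barrier by stabilising positive character at C6.

How high is the barrier, then? Unless something else is named, an energy here is an electronic energy at ωB97M-V/def2-TZVP on geometries from B3LYP-D3(BJ)/def2-SVP in the gas phase, and a barrier is counted from the minimum at the reactant end of the path. For this step the calculation finds a barrier in electronic energy above the minimum at the reactant end of the path at ωB97M-V/def2-TZVP//B3LYP-D3(BJ)/def2-SVP in the gas phase that comes to 20.6 kcal/mol. The blind forecast of 27.0 kcal/mol for the barrier in electronic energy above the minimum at the reactant end of the path at ωB97M-V/def2-TZVP//B3LYP-D3(BJ)/def2-SVP in the gas phase lies 6.4 kcal/mol over the calculated value.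

What do other levels give for the same structures? On the geometries optimised at B3LYP-D3(BJ)/def2-SVP, the saddle point's and those of the minima on both sides, the barrier in electronic energy above the minimum at the reactant end of the path in the gas phase comes to 16.6 kcal/mol at B3LYP-D3(BJ)/def2-SVP, 18.6 kcal/mol at PBE0-D3(BJ)/def2-TZVP, 21.4 kcal/mol at ωB97X-D/6-311+G(d,p), 22.3 kcal/mol at ωB97X-D/def2-SVP and 20.6 kcal/mol at ωB97M-V/def2-TZVP. Each can also be read against the level that supplied the geometries. Set against B3LYP-D3(BJ)/def2-SVP, PBE0-D3(BJ)/def2-TZVP//B3LYP-D3(BJ)/def2-SVP raises the barrier, counted from the minimum at the reactant end of the path, by 2.0 kcal/mol, both in electronic energy in the gas phase. Next, set against B3LYP-D3(BJ)/def2-SVP, ωB97X-D/6-311+G(d,p)//B3LYP-D3(BJ)/def2-SVP raises the barrier, counted from the minimum at the reactant end of the path, by 4.8 kcal/mol, both in electronic energy in the gas phase. In the same way, set against B3LYP-D3(BJ)/def2-SVP, ωB97X-D/def2-SVP//B3LYP-D3(BJ)/def2-SVP raises the barrier, counted from the minimum at the reactant end of the path, by 5.6 kcal/mol, both in electronic energy in the gas phase.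

And what does a surrounding continuum do? For the first solvent, going from the gas phase to a conductor-like polarizable continuum model of acetonitrile at B3LYP-D3(BJ)/def2-SVP, in electronic energy, raises the barrier, counted from the minimum at the reactant end of the path, by 1.1 kcal/mol, and going from the gas phase to the SMD (solvation model based on density) continuum model of acetonitrile at B3LYP-D3(BJ)/def2-SVP, in electronic energy, raises the barrier, counted from the minimum at the reactant end of the path, by 1.7 kcal/mol. For the second solvent, going from the gas phase to a conductor-like polarizable continuum model of toluene at B3LYP-D3(BJ)/def2-SVP, in electronic energy, moves the barrier, counted from the minimum at the reactant end of the path, by 0.6 kcal/mol, which counts as about the same, and going from the gas phase to the SMD (solvation model based on density) continuum model of toluene at B3LYP-D3(BJ)/def2-SVP, in electronic energy, raises the barrier, counted from the minimum at the reactant end of the path, by 1.1 kcal/mol.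

Where does the step lead? The open form stands at a reaction energy of -5.5 kcal/mol in electronic energy between the minima at the two ends of the path at B3LYP-D3(BJ)/def2-SVP in the gas phase. The step ends with a reaction energy of -2.6 kcal/mol in electronic energy between the minima at the two ends of the path at ωB97M-V/def2-TZVP//B3LYP-D3(BJ)/def2-SVP in the gas phase. The blind forecast of -2.0 kcal/mol for the reaction energy in electronic energy between the minima at the two ends of the path at ωB97M-V/def2-TZVP//B3LYP-D3(BJ)/def2-SVP in the gas phase lies 0.6 kcal/mol over the calculated value and counts as a hit.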